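What the forecaster could see was the pair of drawn structures, the list of bonds that change, and the method to be applied; what it could not see was any energy, length or bond order of the calculation. The reaction is `CO[B:4](OC)[CH2:2][CH:1]=[CH2:9].[CH2:8]=[O:6]>>CO[B:4](OC)[O:6][CH2:8][CH2:9][CH:1]=[CH2:2]`, and partner A is `[CH2:9]=[CH:1][CH2:2][B:4](OC)OC`, which bears C1, C2, B4 and C9, and partner B is `[CH2:8]=[O:6]`, which bears O6 and C8. Read off the drawings, C9-C8 forms and B4-O6 forms, while C2-B4 breaks. Within the allyl unit, C1-C2 rises to a double bond and C9-C1 drops to a single bond, and in the carbonyl unit O6-C8 drops to a single bond. The reacting atoms B4, C2, C1, C9, C8 and O6 close a ring of six atoms at the transition state, in a chair shape.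

From these structures the forecaster reasoned that boron would serve as an internal Lewis acid toward the carbonyl oxygen while the allyl terminus attacks the carbonyl carbon. It reasoned that the two methoxy groups would feed lone-pair density into the empty orbital on boron, and that this should temper the pull on oxygen and add something to the barrier. The forecaster judged the unsubstituted carbonyl partner to be the most reactive of its kind, so the carbon-carbon bond should form easily. The forecaster thought that coordination of oxygen to boron would organise the ring, so the boron-oxygen distance was expected to be already close to bonding. The carbon-carbon distance was expected to be still stretched. The forecaster argued that a weak carbon-boron bond and a carbonyl pi bond would be exchanged for stronger bonds, and that such an energy-releasing step should place its transition state midway.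

Geometry comes before energy. The optimised saddle point carries a single imaginary frequency of 206i cm-1, and the path runs in one stage. For the carbon-carbon contact the optimised structure has C9-C8 measuring 2.40 Å at the transition state, against C9-C8 measuring 1.53 Å at the product end of the path. On this distance, the blind forecast of 2.25 Å for C9-C8 at the transition state came out 0.15 Å too short, which counts as a hit. The contact of boron with oxygen appears as B4-O6 measuring 1.67 Å, to be set beside B4-O6 measuring 1.37 Å at the product end of the path. The blind forecast of 1.68 Å for B4-O6 at the transition state came out 0.01 Å too long, which counts as a hit. The departing bond is found as C2-B4 measuring 1.69 Å, compared with C2-B4 measuring 1.59 Å at the reactant end of the path.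

How high does the saddle point lie? A convention is needed for that question: the level is ωB97M-V/def2-TZVP//B3LYP-D3(BJ)/def2-SVP in the gas phase and the energies are given in electronic energy, unless something else is named; a barrier is counted from the separated molecules. Several functionals were applied to the same structures: on the geometries optimised at B3LYP-D3(BJ)/def2-SVP, the saddle point's and those of the minima on both sides, the barrier in electronic energy above the separated molecules in the gas phase comes to -2.3 kcal/mol at B3LYP-D3(BJ)/def2-SVP, -3.0 kcal/mol at M06-2X/6-31G(d), -0.8 kcal/mol at PBE0-D3(BJ)/def2-TZVP, 5.1 kcal/mol at ωB97X-D/def2-TZVP and 2.1 kcal/mol at ωB97M-V/def2-TZVP. Continuum models of the surroundings were also applied: going from the gas phase to the SMD (solvation model based on density) continuum model of toluene at B3LYP-D3(BJ)/def2-SVP, in electronic energy, moves the barrier, counted from the separated molecules, by 0.1 kcal/mol, which counts as about the same, and going from the gas phase to the SMD (solvation model based on density) continuum model of acetonitrile at B3LYP-D3(BJ)/def2-SVP, in electronic energy, moves the barrier, counted from the separated molecules, by 0.2 kcal/mol, which counts as about the same. The overall change of the step is a reaction energy of -49.2 kcal/mol in electronic energy between the separate, relaxed molecules of the two sides at ωB97M-V/def2-TZVP//B3LYP-D3(BJ)/def2-SVP in the gas phase. The reference value for the climb is a barrier of 2.1 kcal/mol in electronic energy above the separated molecules at ωB97M-V/def2-TZVP//B3LYP-D3(BJ)/def2-SVP in the gas phase. As to the height, the blind forecast of 13.0 kcal/mol for the barrier in electronic energy above the separated molecules at ωB97M-V/def2-TZVP//B3LYP-D3(BJ)/def2-SVP in the gas phase came out 10.9 kcal/mol too high.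

There remains the question of where on the way from reactants to product the saddle point stands. The terms need a definition: bond orders are Wiberg bond orders in the IAO basis and charges are IAO charges, at B3LYP-D3(BJ)/def2-SVP. Bond by bond, B4-O6 stands at 47% of its change in bond order at the transition state, and C9-C8 stands at 22% of its change in bond order. For the bond that breaks, C2-B4 stands at 19% of its change in bond order. Between the two new bonds, B4-O6 is further along than C9-C8 at the transition state. The calculation also yields a synchronicity of 0.70 at the transition state. Over all three, on average the three forming and breaking bonds stand at 29% of their change in bond order at the transition state. Concerning the position of the saddle point, the blind forecast that the transition state would be central does not hold: the saddle point is early.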